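Look at the structures with me before anything else. The reactant is `C/[C:5](NO)=[CH:3]/[NH2:2]`. C5 carries a methyl group and a hydroxylamino group, and it is joined to C3 by a double bond. C3 carries the hydrogen H3 and the amino nitrogen N2. The product is `C[CH:5](NO)[C-:3]=[NH2+:2]`. C5 now has four single bonds, C3 is drawn with a negative formal charge, and N2 is drawn with a positive one.

Which bonds must change? C3-H3 breaks and C5-H3 forms. C5-C3 drops to a single bond, and N2-C3 rises to a double bond. H3, C3 and C5 are the three reacting atoms, so the transition state contains a ring of three atoms. The methyl group and the hydroxylamino group keep all their bonds.

What would you say about this step from the drawings alone? A forecaster who saw only the structures pictured the hydrogen bridging both carbons while the pi bond is disrupted. It reasoned that the orbital phases would not help such a shift, and it expected one of the hardest kinds of unimolecular step. The forecaster judged the charge-separated product to be unstable, so it expected a strongly uphill step. The forecaster inferred that the transition state would be late. The forecaster argued that breaking and forming would be two faces of one motion, so it expected the two bonds to change together. It also expected a single stage with no plateau on the way.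

Now walk along the path from the reactant end. Two conventions are needed: energies are given in electronic energy at B3LYP-D3(BJ)/def2-SVP in the gas phase, unless something else is named, and a barrier is counted from the minimum at the reactant end of the path. Also, charges are IAO charges and bond orders are Wiberg bond orders in the IAO basis.

Where does the hydrogen stand at the top of the climb? Watch its two distances to the carbons: 45% into the stretch of the path in which the bonds change, the electronic energy at B3LYP-D3(BJ)/def2-SVP in the gas phase stands at 59.7 kcal/mol above the minimum at the reactant end of the path; C5-H3 is 1.35 Å long (bond order 0.44), C3-H3 is 1.34 Å long (0.44). On the location of the top, the transition state comes at 45% of the stretch of the path in which the bonds change. On the position of the transition state: the blind forecast that the transition state would be late does not hold: judged by how far the bond changes have come, the transition state is central.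

How high is that top? For the path itself the calculation gives a barrier in electronic energy above the minimum at the reactant end of the path at B3LYP-D3(BJ)/def2-SVP in the gas phase that comes to 59.7 kcal/mol. On the same geometries the calculation also gives a barrier in electronic energy above the minimum at the reactant end of the path at ωB97M-V/def2-TZVP//B3LYP-D3(BJ)/def2-SVP in the gas phase that comes to 58.0 kcal/mol. On the height: the blind forecast of 65.0 kcal/mol for the barrier in electronic energy above the minimum at the reactant end of the path at B3LYP-D3(BJ)/def2-SVP in the gas phase came out 5.3 kcal/mol too high.

Go on past the top toward the product end, and keep your eye on the same two distances and on the energy. There, 73% into the stretch of the path in which the bonds change, the electronic energy at B3LYP-D3(BJ)/def2-SVP in the gas phase stands at 50.9 kcal/mol above the minimum at the reactant end of the path; C5-H3 is 1.16 Å long (bond order 0.75), C3-H3 is 1.63 Å long (0.13).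

Does the hydrogen let go of one carbon and take hold of the other in a sequence you can name? For the bond that breaks, C3-H3 reaches half of its change at 42% of the stretch of the path in which the bonds change. For the bond that forms, C5-H3 reaches half of its change at 46% of that stretch. On the sequence: the blind forecast that the two bonds would change together along the path is left without a verdict here.

One question is left: does the path pause anywhere on the way? On the shape of the path: the forecast that the path would run in one stage holds: along the path the bonds change in one stage.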